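Which groups sit at the reacting atoms can be read from the reaction as drawn, `O=[N+]([O-])c1ccc([C:3]#[N+:6][CH2-:4])cc1.c1coc([C:8]#[CH:2])n1>>O=[N+]([O-])c1ccc([C:3]2=[N:6][CH2:4][C:8](c3ncco3)=[CH:2]2)cc1`. As drawn, from left to right, this step is a 1,3-dipolar cycloaddition of a nitrile ylide to an alkyne. On the left stand two molecules. The nitrile ylide carries a phenyl ring on C3, and that ring has a nitro group para to C3. C3 has a triple bond to N6, which bears a formal positive charge, and N6 is bonded to C4, a methylene end with a formal negative charge. In the alkyne, C2 bears one hydrogen, and C8 bears an oxazole ring, attached through the ring carbon that lies between the ring oxygen and the ring nitrogen. On the right stands a single molecule, built around a five-membered ring of four carbons and one nitrogen: C3, N6, C4, C8 and C2. Two bonds are new on the product side, C3-C2 and C4-C8. The first of these joins the aryl-bearing carbon to the hydrogen-bearing alkyne carbon; the second joins the methylene carbon to the oxazole-bearing alkyne carbon. No drawn bond is gone outright. C3-N6, a triple bond on the left, is a double bond on the right, and C2-C8 is also a triple bond on the left and a double bond on the right. The formal charges at N6 and C4 are absent from the product. The new bond C3-C2 links the two double bonds of the ring, and C4 stands as a methylene group between N6 and C8.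

The two levels differ in how the energy is computed, not in the structures: the geometries are those of B3LYP-D3(BJ)/def2-SVP; reaction energies are differences between the separate, relaxed molecules of the two sides; the comparison is of electronic energies in the gas phase. At M06-2X/def2-TZVP this step's reaction energy is -99.0 kcal/mol; at ωB97M-V/def2-TZVP it is -103.9 kcal/mol: the reaction energy shifts by -4.9 kcal/mol. Over 296 counted steps of this class, the same change of level shifts the reaction energy by -4.8 kcal/mol in the median, by -5.7 kcal/mol to -4.2 kcal/mol in eight of ten; this step is among those counted and lies inside that span. As to a further step of the class, its reaction energy at M06-2X/def2-TZVP less 4.8 kcal/mol stands for the one at ωB97M-V/def2-TZVP, allowing 0.9 kcal/mol, as far as that span reaches from the median; what the margin covers is the shift's spread among the counted steps, not the error of either level. Worked on this step, -99.0 kcal/mol less 4.8 kcal/mol makes -103.8 kcal/mol; at ωB97M-V/def2-TZVP the calculation gives -103.9 kcal/mol, a gap of 0.1 kcal/mol, inside the margin.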